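`CCC[CH2:8][CH2:9][O:1][CH:7]=[O:4]>>CCC[CH:8]=[CH2:9].[O:1]=[CH:7][OH:4]`

`COC(=O)c1ccc([CH2:8][CH2:9][O:1][CH:7]=[O:4])cc1>>COC(=O)c1ccc([CH:8]=[CH2:9])cc1.[O:1]=[CH:7][OH:4]`

As drawn, from left to right, either reaction is an ester pyrolysis (syn elimination of an acid from a carboxylic or carbonic ester).

Both reactions share one reacting core: a formate ester in which the formyl carbon C7 is bonded to the carbonyl oxygen O4 and to the ester oxygen O1, O1 is bonded to the methylene carbon C9, and the neighbouring carbon C8 carries the hydrogen H8. The propyl member starts from pentyl formate, with C8 and C9 as part of an unbranched chain of five carbons. The 4-(methoxycarbonyl)phenyl member starts from a formate in which the two-carbon link of C9 and C8 ends at a benzene ring, and a methyl ester group stands para to that link on the ring. In both reactions, H8-O4 forms, while H8-C8 and C9-O1 break. C8-C9 rises to a double bond, O1-C7 rises to a double bond, and C7-O4 drops to a single bond. The reacting atoms H8, O4, C7, O1, C9 and C8 form a ring of six atoms at the transition state. The one group that is changed stands directly on C8, an atom of the reacting ring that loses its bond to H8: a propyl group in one member, a 4-(methoxycarbonyl)phenyl group in the other. Formic acid is a product of both reactions, with O1 as its carbonyl oxygen and the former H8 on O4. The second product is a terminal alkene with C9 as its methylene end: pentene from the propyl member, and a styrene bearing the methyl ester group from the 4-(methoxycarbonyl)phenyl member.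

The two barriers have the same kind of zero: the reactant at its lowest located minimum; the energies in both media rest on the geometries optimised in the gas phase; the numbers compared are electronic energies at B3LYP-D3(BJ)/def2-SVP; two barriers that lie 1.0 kcal/mol or less apart count as too close to call.

For the propyl member the barrier in the gas phase is 49.2 kcal/mol, for the 4-(methoxycarbonyl)phenyl member it is 45.1 kcal/mol, a gap of 4.1 kcal/mol with the 4-(methoxycarbonyl)phenyl member as the lower.

The barriers in a conductor-like polarizable continuum model of acetonitrile are 48.7 kcal/mol for the propyl member and 45.1 kcal/mol for the 4-(methoxycarbonyl)phenyl member; the 4-(methoxycarbonyl)phenyl member's is the lower by 3.6 kcal/mol.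

With the change of medium the propyl member's barrier moves by -0.5 kcal/mol and the 4-(methoxycarbonyl)phenyl member's by 0.0 kcal/mol; the gap between the two, counted as the 4-(methoxycarbonyl)phenyl member's barrier less the propyl member's, changes from -4.1 kcal/mol to -3.6 kcal/mol, by 0.5 kcal/mol.

For the 157 pairs counted in this class, which 169 reactions make up, 0.6 kcal/mol is the median size of a barrier's move and 0.6 kcal/mol that of a gap's; eight of ten gaps move by 1.4 kcal/mol or less; where the gap is called in the gas phase, in 105 pairs, the order holds in the conductor-like model of acetonitrile in 99, turns in none and is too close to call in 6; this pair is one of those counted.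

As for a further pair of this class, take the gap in the gas phase as the estimate of the gap in the conductor-like model of acetonitrile, usually to within 1.4 kcal/mol; a barrier by itself moves by 0.6 kcal/mol in the median, no further than a gap (0.6 kcal/mol); these numbers are on the change of medium alone, not on how true the continuum model is.

Worked on this pair: a move of 0.5 kcal/mol, within the allowance of 1.4 kcal/mol; the order of the two holds, with the 4-(methoxycarbonyl)phenyl member the lower in the gas phase as in the conductor-like model of acetonitrile.

How often such an estimate holds was counted on some computed cases of the class; for further cases it may hold less often.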